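`Cl[C:8]([CH:5]=[C:10]=[O:2])=[O:6].CCO[C:3]#[CH:4]`

What stays the same in both reactions? The alkyne `C#COCC` is one partner each time, and the other partner always brings the same chain: O6 double-bonded to C8, C8 joined to C5, and C5 double-bonded to C10, which carries O2. Here is the reaction as drawn for one of the pair: `Cl[C:8]([CH:5]=[C:10]=[O:2])=[O:6].CCO[C:3]#[CH:4]>>CCO[c:3]1[o:6][c:8](Cl)[cH:5][c:10](=[O:2])[cH:4]1`. Read the labels with me. O6 forms a new bond to C3, and C10 forms a new bond to C4. Those are the two bonds that form, and the drawing shows none that breaks. The chloro product `CCOc1cc(=O)cc(Cl)o1` is a six-membered ring, and the isopropoxy product `CCOc1cc(=O)cc(OC(C)C)o1` has that same ring.

And what changes? One group, the one on C8. In `[O:2]=[C:10]=[CH:5][C:8](=[O:6])Cl` that group is a chlorine, and in `CC(C)O[C:8](=[O:6])[CH:5]=[C:10]=[O:2]` it is an isopropoxy group. We will call these the chloro member and the isopropoxy member. Where does the group sit relative to the reacting atoms? C8 itself forms no new bond, but it is joined directly to O6, which does. Between C8 and C10 stands C5.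

That leaves you with two questions. What does the swap do to the barrier? And what do you find at each new bond?

Start with the energy. Unless something else is named, an energy here is an electronic energy at ωB97M-V/def2-TZVP on geometries from B3LYP-D3(BJ)/def2-SVP in the gas phase, and a barrier is counted from the separated molecules. In the calculation, going from the isopropoxy member to the chloro member lowers the barrier in electronic energy above the separated molecules at ωB97M-V/def2-TZVP//B3LYP-D3(BJ)/def2-SVP in the gas phase by 3.1 kcal/mol, from 9.9 kcal/mol to 6.8 kcal/mol.

Now look at each transition state. The group stands next to O6. The bond to ask about next is O6-C3, the new bond at that very atom. How long is it? O6-C3 at the transition state of the chloro member, 2.80 Å, is longer than that bond at the transition state of the isopropoxy member, 2.74 Å. Then turn to the other end of the chain, to C10-C4. What do you find there? C10-C4 at the transition state of the isopropoxy member, 2.08 Å, is shorter than that bond at the transition state of the chloro member, 2.20 Å.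

A distance is one measure, and you also want to know how far each bond has come. By bond order is meant the Wiberg bond order in the IAO basis, at B3LYP-D3(BJ)/def2-SVP. Inside the isopropoxy member, which of the two new bonds has come further? At the transition state of the isopropoxy member, C10-C4 is further along than O6-C3. And in the chloro member? C10-C4 is further along than O6-C3 at the transition state of the chloro member. Now set the two members side by side. The two members are about the same in the mean share of their change in bond order that the two forming bonds have made and the synchronicity, all at the transition state. Where on the path do these saddle points lie? The transition state is early in both members.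

Where does the step end? Compare each ring with the separate molecules it came from. The reaction energy in electronic energy between the separate, relaxed molecules of the two sides at ωB97M-V/def2-TZVP//B3LYP-D3(BJ)/def2-SVP in the gas phase for the chloro member, -59.4 kcal/mol, is lower than that for the isopropoxy member, -54.4 kcal/mol.

You can also look at the barriers on the energy surface that supplied the geometries. The barrier in electronic energy above the separated molecules at B3LYP-D3(BJ)/def2-SVP in the gas phase for the chloro member, 0.9 kcal/mol, is lower than that for the isopropoxy member, 3.2 kcal/mol.

Now return to the one change on C8 and to the two distances you have seen. Does the C10-C4 distance at the transition state go along with the barrier in this pair?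

In this pair the lower barrier in electronic energy above the separated molecules at ωB97M-V/def2-TZVP//B3LYP-D3(BJ)/def2-SVP in the gas phase goes with the longer C10-C4 distance at the transition state.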